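The bonds to be made and broken can be read from `c1cc(C2CC2)c[c:1]([N+:9]#[C-:4])c1>>c1cc(C2CC2)c[c:1]([C:4]#[N:9])c1`: C1-C4 forms and C1-N9 breaks. As drawn, from left to right, this step is a rearrangement of an isocyanide to a nitrile. The reactant is a benzene ring with two substituents, an isocyano group and a cyclopropyl group, and one ring carbon stands between the two carbons that bear them. The cyclopropyl group is a three-membered carbon ring, joined to the benzene ring through one of its carbons. C1 is the ring carbon that bears the isocyano group, bonded to its two ring neighbours and to N9. N9 carries a formal positive charge and has two partners, C1 and C4. C4 is the end atom of the group, bonded to N9 alone by a triple bond, and it carries a formal negative charge. The product is a nitrile, its ring bearing a cyano group at C1 and a cyclopropyl group. In the cyano group C4 is the atom bonded to the ring, and N9 is the end atom, with C4 as its one partner through a triple bond. The product carries no formal charge on any atom. Electronic energies in the gas phase are used throughout; both levels are run on one set of geometries, from B3LYP-D3(BJ)/def2-SVP; by reaction energy is meant the difference between the reactant and the product, each at its lowest located minimum. At B3LYP-D3(BJ)/def2-SVP this step's reaction energy is -19.2 kcal/mol; at B3LYP-D3(BJ)/def2-TZVP it is -20.9 kcal/mol; that is a shift of -1.7 kcal/mol. Over 192 counted steps of this class, the median shift is -1.6 kcal/mol and eight of ten fall between -1.7 kcal/mol and -1.3 kcal/mol; this step, one of those counted, lies at the lower end of that span. Given a further step of the class, the class's rule gives that step's reaction energy at B3LYP-D3(BJ)/def2-TZVP as the one at B3LYP-D3(BJ)/def2-SVP less 1.6 kcal/mol, usually to within 0.3 kcal/mol, that span's farthest reach from its median; that margin is on the change of level alone. For this step the rule yields -19.2 kcal/mol less 1.6 kcal/mol, that is -20.8 kcal/mol; at B3LYP-D3(BJ)/def2-TZVP the calculation gives -20.9 kcal/mol, a gap of 0.1 kcal/mol, inside the margin.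

How often such an estimate holds was counted on some computed cases of the class; for further cases it may hold less often.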